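`[C@@H:1]1([C@:10]2(C)Oc3c(ccc(OC)c3C2)C(=O)O)[CH2:5][CH2:2][C@@:9]([C@@H:6]([CH2:4]1)[OH:7])([OH:3])[CH3:8]`

The groups beside the moving ring come first: a methyl and a hydroxyl on C9, a hydroxyl on the neighbouring C6, and on C1 the quaternary carbon C10, which carries its own methyl and belongs to a dihydrobenzofuran whose benzene ring bears methoxy and carboxylic acid groups: `[C@@H:1]1([C@:10]2(C)Oc3c(ccc(OC)c3C2)C(=O)O)[CH2:5][CH2:2][C@@:9]([C@@H:6]([CH2:4]1)[OH:7])([OH:3])[CH3:8]`.

The origin of coordinates and energies is OrbMol v2, a neural network potential.

The part that moves is the cyclohexane ring, read around as C1-C5-C2-C9-C6-C4, and its last bond joins C4 back to C1. Three ring members, C2, C4 and C5, are plain methylene carbons, while the other three carry every substituent. The fused bicyclic unit hangs from the ring through the single bond C1-C10.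

The step is a cyclohexane ring passing out of its chair.

The drawing leaves several questions open. Which groups on C1, C9 and C6 stand axial in the starting chair, and which equatorial? Does an axial group settle which of the two chairs lies lower? What shape does the ring reach at the end of this step, and how does its puckering compare along the way? What does the passage cost, and where does the end lie against the start?

Now the answers, taken in order. In the chair, C10 on C1 is equatorial, C8 on C9 is equatorial, O3 on C9 is axial and O7 on C6 is equatorial. A chair with an axial group need not be the lower of the ring's two chairs. From the chair the ring goes over to a twist-boat. The ring's puckering amplitude reads 0.58 Å at the saddle point, against 0.58 Å in the chair and 0.78 Å in the twist-boat.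

The potential was trained to match ωB97M-V in def2-TZVPD.

The energies follow from the same calculation.

Gas-phase electronic energy is meant, measured from the starting form, unless noted.

The passage from the chair has a barrier of 11.6 kcal/mol in electronic energy.

A single initial conformer lies behind the barrier.

The thermal figure for this passage stands at 11.9 kcal/mol as the free energy of activation at 298 K (low modes treated after Grimme). Leaving the twist-boat takes 5.7 kcal/mol in electronic energy for the reverse step. The end lies 5.9 kcal/mol above the start in electronic energy. In free energy at 298 K the end lies at 6.0 kcal/mol against the start.

The inverted chair lies beyond this step and was left out.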